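Take the reaction as drawn, `[CH:6]#[N+:9][NH-:5].c1cncc([C:7]#[CH:1])c1>>c1cncc(-[c:7]2[cH:6][n:9][nH:5][cH:1]2)c1`, and ask which bonds have to be made and which broken. As drawn, from left to right, this step is a 1,3-dipolar cycloaddition of a nitrile imine to an alkyne. Two bonds form, C6-C7 and N5-C1, and no bond breaks outright. Which atoms do you have to watch? Start with the nitrile imine, an open chain of three heavy atoms. C6 is its carbon end: it bears one hydrogen and a triple bond to N9. N9 is the middle atom, with the positive formal charge and no hydrogen. N5 is the other end, joined to N9 by a single bond, and it bears one hydrogen and the negative formal charge. What about the partner? The alkyne has a triple bond between C7 and C1. C1 is the terminal carbon and bears a hydrogen. C7 bears a pyridine ring, attached at the ring's third position, one carbon removed from the ring nitrogen. None of the atoms in that pyridine ring carries a label, and none of its bonds changes. How do the ends pair up? C6 meets C7, the carbon with the pyridine ring, and N5 meets C1, the carbon with the hydrogen. At the saddle point the reacting atoms form a ring of five. And what do you get? The product holds a new pyrazole ring, with N9 and N5 as its two neighbouring nitrogens. C6-N9 and C7-C1 are no longer triple bonds, the formal charges are gone, and the pyridine ring now stands on C7 of the pyrazole. Barriers from the separated molecules, in electronic energy, in the gas phase, on geometries optimised at B3LYP-D3(BJ)/def2-SVP. +2.7 kcal/mol: by so much this step's barrier moves from B3LYP-D3(BJ)/def2-SVP, 6.8 kcal/mol, to ωB97M-V/def2-TZVP, 9.5 kcal/mol. The class's own record, 103 steps computed alike: a median move of +3.5 kcal/mol, eight of ten from +2.6 kcal/mol to +4.8 kcal/mol: this step lies inside that span. A next step of this class computed alike: its barrier at B3LYP-D3(BJ)/def2-SVP plus the class's median, give or take 1.3 kcal/mol, is what to expect at ωB97M-V/def2-TZVP: it held in eight of ten or more of these steps. On this step itself 6.8 kcal/mol with the median added gives 10.3 kcal/mol, 0.8 kcal/mol from the 9.5 kcal/mol at ωB97M-V/def2-TZVP: within that allowance.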